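In `Clc1cccc([C:6](=[O:9])[CH2:3][B:7]2OCCCO2)c1` the carbonyl carbon C6 bears a chlorophenyl ring, with the chlorine meta to C6, and the methylene carbon C3. C3 in turn carries B7, the boron of a cyclic ester in which a chain of three carbons links the two oxygens. The carbonyl oxygen O9 stands next to C6.

What happens to these atoms? The whole step as drawn is `Clc1cccc([C:6](=[O:9])[CH2:3][B:7]2OCCCO2)c1>>Clc1cccc([C:6]([O:9][B:7]2OCCCO2)=[CH2:3])c1`.

As drawn, from left to right, this step is a 1,3-shift of boron from carbon to oxygen in an alpha-boryl ketone.

Which bonds have to change? B7-O9 forms and B7-C3 breaks, while C3-C6 rises to a double bond and C6-O9 drops to a single bond.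

What should this shift cost? From the structures one would expect a lone pair of O9 to engage the empty orbital on B7. The forecaster reasoned that the two ring oxygens would feed their own lone pairs into that orbital and weaken the contact with O9. That should push the barrier up. The forecaster judged that the geometry of the shift would cost energy as well. The chlorophenyl ring should do little to the barrier.

And the balance of the step? The forecaster reasoned that the new boron-oxygen bond would be the decisive term. The step should run downhill, and the loss of the carbonyl should temper that.

How high is the climb? Here the level is ωB97M-V/def2-TZVP//B3LYP-D3(BJ)/def2-SVP in the gas phase, energies are told in electronic energy and a barrier is measured from the reactant at its lowest located minimum, save where something else is named. The calculation finds a barrier of 27.2 kcal/mol at ωB97M-V/def2-TZVP//B3LYP-D3(BJ)/def2-SVP in the gas phase, in electronic energy, above the reactant at its lowest located minimum.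

The blind forecast of 22.0 kcal/mol for the barrier in electronic energy above the reactant at its lowest located minimum at ωB97M-V/def2-TZVP//B3LYP-D3(BJ)/def2-SVP in the gas phase came out 5.2 kcal/mol too low.

What does the same saddle point look like in other kinds of energy? The first stop on the way is a barrier of 25.5 kcal/mol at ωB97M-V/def2-TZVP//B3LYP-D3(BJ)/def2-SVP in the gas phase, in electronic energy with zero-point energy, above the reactant at its lowest located minimum. The enthalpy of activation is the heat content of the saddle point minus that of the reactant, with zero-point and thermal motion counted in. For this step the climb comes out as a barrier of 25.3 kcal/mol at ωB97M-V/def2-TZVP//B3LYP-D3(BJ)/def2-SVP in the gas phase, in enthalpy, above the reactant at its lowest located minimum.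

Free energy is the next kind. Its plain form gives a barrier of 25.9 kcal/mol at ωB97M-V/def2-TZVP//B3LYP-D3(BJ)/def2-SVP in the gas phase, in free energy (harmonic, 1 atm), above the reactant at its lowest located minimum. Its counterpart in the other standard state is a barrier of 25.9 kcal/mol at ωB97M-V/def2-TZVP//B3LYP-D3(BJ)/def2-SVP in the gas phase, in free energy (harmonic, 1 M), above the reactant at its lowest located minimum. A separate treatment of the low modes leads to a barrier of 25.7 kcal/mol at ωB97M-V/def2-TZVP//B3LYP-D3(BJ)/def2-SVP in the gas phase, in free energy (low modes after Grimme, 1 atm), above the reactant at its lowest located minimum. The last entry, with the standard state changed again, is a barrier of 25.7 kcal/mol at ωB97M-V/def2-TZVP//B3LYP-D3(BJ)/def2-SVP in the gas phase, in free energy (low modes after Grimme, 1 M), above the reactant at its lowest located minimum.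

Where does the step lead? The path shows a reaction energy of -10.3 kcal/mol at B3LYP-D3(BJ)/def2-SVP in the gas phase, in electronic energy, between the minima at the two ends of the path. It also has a reaction energy of -9.2 kcal/mol at ωB97M-V/def2-TZVP//B3LYP-D3(BJ)/def2-SVP in the gas phase, in electronic energy, between the minima at the two ends of the path. The step delivers a reaction energy of -8.8 kcal/mol at ωB97M-V/def2-TZVP//B3LYP-D3(BJ)/def2-SVP in the gas phase, in electronic energy, between the reactant and the product, each at its lowest located minimum. The blind forecast of -8.0 kcal/mol for the reaction energy in electronic energy between the reactant and the product, each at its lowest located minimum at ωB97M-V/def2-TZVP//B3LYP-D3(BJ)/def2-SVP in the gas phase came out 0.8 kcal/mol too high, which counts as a hit.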